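Reactant end of the path. Two partners, with no bond between them yet, and the whole change written out: `Fc1ccccc1[C:4]#[N+:2][S-:1].N#CC[CH:8]=[CH2:6]>>N#CC[C@@H:8]1[S:1][N:2]=[C:4](c2ccccc2F)[CH2:6]1`.

The left partner: a benzene ring carries a fluorine and, on the neighbouring ring carbon, C4. C4 is triple-bonded to N2, and N2 carries S1. The formal charges as drawn are plus on N2 and minus on S1. The right partner: a terminal alkene, with C6 as its methylene end and C8 as the inner carbon, the two joined by a double bond. C8 also carries a methylene that holds the cyano group. Neither the fluorine nor the cyano group carries a label, so the atoms to keep in mind are S1, N2, C4, C6 and C8.

Now the right-hand side of the drawing. C4-C6 forms and S1-C8 forms, two new bonds. Walking round from S1 gives S1, N2, C4, C6, C8 and back to S1. Three of those atoms come from the left partner, S1, N2 and C4, and two from the right, C6 and C8. The drawn product therefore holds a five-membered ring. C6-C8 drops to a single bond. C4-N2 is drawn triple on the left and double on the right. The fluorophenyl group stays on C4 and the cyanomethyl arm stays on C8.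

The step drawn here, read from left to right, is a 1,3-dipolar cycloaddition of a nitrile sulfide to an alkene.

Conventions for these notes: barriers are counted from the complex of the two partners; unless something else is named they are given in electronic energy, in the gas phase, at B3LYP-D3(BJ)/def2-SVP. Also for later: by bond order is meant the Wiberg bond order in the IAO basis, by charge the IAO charge.

The pairs to watch along the path are C4 with C6 and S1 with C8: at 25% of the stretch of the path in which the bonds change the electronic energy at B3LYP-D3(BJ)/def2-SVP in the gas phase is 10.7 kcal/mol above the complex of the two partners, with C4-C6 at 2.45 Å (bond order 0.13), S1-C8 at 2.87 Å (0.13).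

Where does the transition state lie? The transition state lies at 39% of the stretch of the path in which the bonds change.

How far have the bond changes come at that point? Judged by how far the bond changes have come at the transition state, 28% on average (under 40% early, over 60% late), the transition state is early; the per cent of the stretch says where it lies on the way, which is another measure.

How high is the saddle point? The climb to it comes out as a barrier of 12.2 kcal/mol in electronic energy above the complex of the two partners at B3LYP-D3(BJ)/def2-SVP in the gas phase, and a second level gives a barrier of 14.2 kcal/mol in electronic energy above the complex of the two partners at ωB97M-V/def2-TZVP//B3LYP-D3(BJ)/def2-SVP in the gas phase.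

The path has a single stage.

Back to the same pairs, C4 with C6 and S1 with C8: at 98% of the stretch of the path in which the bonds change the electronic energy at B3LYP-D3(BJ)/def2-SVP in the gas phase is 24.4 kcal/mol below the complex of the two partners, with C4-C6 at 1.56 Å (bond order 0.97), S1-C8 at 2.11 Å (0.86).

At 98% of that stretch the path is not yet at its end: the energy there lies 11.4 kcal/mol above the minimum at the product end of the path.

The calculation finds a -35.8 kcal/mol reaction energy in electronic energy between the minima at the two ends of the path at B3LYP-D3(BJ)/def2-SVP in the gas phase. B3LYP-D3(BJ)/def2-SVP puts this step's reaction energy too high: on the same geometries ωB97M-V/def2-TZVP gives -46.1 kcal/mol.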